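Look at the board with me: `CCC[C:7]#[N+:4][S-:2].c1cncc([C:6]#[CH:3])c1>>CCC[c:7]1[n:4][s:2][cH:3][c:6]1-c1cccnc1`. What catches the eye of someone who has only these structures? The forecaster thought that the molecule on the left should be a high-energy dipole that would react readily with an ordinary alkyne. The step drawn here, read from left to right, is a 1,3-dipolar cycloaddition of a nitrile sulfide to an alkyne. Partner A is `CCC[C:7]#[N+:4][S-:2]`, which bears S2, N4 and C7, and partner B is `[CH:3]#[C:6]c1cccnc1`, which bears C3 and C6.

Now read the drawing. S2 is bonded to N4, and a triple bond joins N4 to C7. A second triple bond joins C6 to C3. C7 carries the propyl chain, C6 carries the pyridine ring, and C3 carries a hydrogen. Two bonds form, C7-C6 and S2-C3. The product on the right holds a five-membered ring.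

How high should the climb be? The forecaster reasoned that the pyridine ring should lower the empty orbital of the alkyne. It argued that this should help the filled orbital of the dipole engage it. The forecaster expected the closure of the ring to be strongly exothermic. It concluded that the saddle point should sit toward the reactant side and be early. The forecaster inferred its figure for the barrier from these thoughts.

And what should the two new contacts look like at the saddle point? The forecaster pictured sulfur as large and soft, and it expected a long S2-C3 distance with weak overlap. The forecaster mistook C7 for the more nucleophilic end of the dipole, which in a nitrile sulfide is the sulfur, and it expected C7-C6 to be the shorter contact. It assumed that the aryl group on C6 would activate that carbon as well, which is probably mistaken, as such a group mainly activates the far carbon, C3.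

Now turn to the calculation, and begin with the carbon-carbon contact. The optimised saddle point has a C7-C6 distance of 2.40 Å at the transition state. The forecast of 2.25 Å for C7-C6 was 0.15 Å too short, which counts as a hit. On the sulfur side you find an S2-C3 distance of 2.55 Å. The forecast of 2.60 Å for S2-C3 was 0.05 Å too long, which counts as a hit. Compare a C7-C6 distance of 1.45 Å at the product end of the path and an S2-C3 distance of 1.72 Å.

What does the electronic structure add? Along the path the bonds change in one stage. By bond order is meant the Wiberg bond order in the IAO basis, by charge the IAO charge, at B3LYP-D3(BJ)/def2-SVP. The saddle point has a bond order of 0.21 for C7-C6 at the transition state and a bond order of 0.30 for S2-C3. The two triple bonds of the drawing appear there with a bond order of 2.23 for C7-N4 and a bond order of 2.53 for C6-C3. C7-C6 has covered 17% of the way to its product bond order, and S2-C3 has covered 25% of the way to its product bond order. On average the two forming bonds stand at 21% of their change in bond order. The blind forecast that the transition state would be early holds: the transition state is early.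

That leaves the energy. Energies are given in electronic energy at ωB97M-V/def2-TZVP//B3LYP-D3(BJ)/def2-SVP in the gas phase, unless something else is named, and a barrier is counted from the separated molecules. For the step as a whole the calculation gives a reaction energy in electronic energy between the separate, relaxed molecules of the two sides at ωB97M-V/def2-TZVP//B3LYP-D3(BJ)/def2-SVP in the gas phase that comes to -84.4 kcal/mol. And how high is the climb? With the saddle point and the minima on both sides kept as optimised at B3LYP-D3(BJ)/def2-SVP, the barrier in electronic energy above the separated molecules in the gas phase comes to 5.5 kcal/mol at B3LYP-D3(BJ)/def2-SVP, 5.7 kcal/mol at B3LYP-D3(BJ)/6-31G(d), 7.9 kcal/mol at B3LYP-D3(BJ)/def2-TZVP, 10.7 kcal/mol at M06-2X/6-311+G(d,p) and 10.0 kcal/mol at ωB97M-V/def2-TZVP. The blind forecast of 10.0 kcal/mol for the barrier in electronic energy above the separated molecules at ωB97M-V/def2-TZVP//B3LYP-D3(BJ)/def2-SVP in the gas phase was exactly right, which counts as a hit.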